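`CCC(=O)[N-:3][N+:4](C)=[CH2:2].N#CC[C:9]#[CH:5]>>CCC(=O)[N:3]1[N:4](C)[CH2:2][C:9](CC#N)=[CH:5]1`

`COC(=O)[N-:3][N+:4](C)=[CH2:2].N#CC[C:9]#[CH:5]>>COC(=O)[N:3]1[N:4](C)[CH2:2][C:9](CC#N)=[CH:5]1`

The pair shown is made of two reactions of a single class: from left to right as drawn, a 1,3-dipolar cycloaddition of an azomethine imine to an alkyne each time.

The two reactions differ at one place: the ethyl member has an ethyl group on the carbonyl carbon of the azomethine imine, and the methoxy member has a methoxy group there, bound through its oxygen. Two molecules stand on the left-hand side of each reaction. One is the azomethine imine, in which N3 carries the carbonyl group and a formal negative charge, while N4 carries a methyl group, a formal positive charge and a double bond to the methylene carbon C2. The other, the same in both members, is a terminal alkyne with a cyanomethyl group on C9 and a hydrogen on C5. One molecule stands on the right-hand side, and it contains a five-membered ring. The new bonds are C2-C9 and N3-C5, and the ring atoms are N3, N4, C2, C9 and C5. The C2-N4 double bond drops to a single bond, the C9-C5 triple bond appears as a double bond, and both formal charges are gone. The changed group stands on the carbonyl carbon on both sides of each reaction. That carbon is bonded to N3, which places the changed group one atom further off from the atoms whose bonds change.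

The same structures, those optimised in the gas phase, are used in both media; right-hand side less left-hand side, taken between the separate, relaxed molecules of the two sides: that is either member's reaction energy; lower means further towards the negative; at 1.0 kcal/mol or less apart, two reaction energies are too close to call; the four reaction energies are electronic energies, computed at B3LYP-D3(BJ)/def2-SVP. In the gas phase, -68.0 kcal/mol is computed as the reaction energy of the ethyl member, -71.4 kcal/mol as that of the methoxy member: a difference of 3.4 kcal/mol, and the methoxy member lies lower. The ethyl member has a reaction energy of -65.6 kcal/mol in a conductor-like polarizable continuum model of toluene, the methoxy member one of -68.2 kcal/mol: the methoxy member is lower in reaction energy by 2.6 kcal/mol. The difference, the methoxy member's reaction energy less the ethyl member's, is itself a reaction energy: that of a formal exchange, the methoxy member's reaction run forwards and the ethyl member's run backwards. The shifts from the gas phase to the conductor-like model of toluene are +2.4 kcal/mol (the ethyl member) and +3.2 kcal/mol (the methoxy member); the difference was -3.4 kcal/mol and becomes -2.6 kcal/mol: a change of 0.8 kcal/mol. For this class the count runs over 79 pairs, which draw on 92 reactions: the median sizes are 2.9 kcal/mol for the shift of a reaction energy and 0.4 kcal/mol for the change of a difference; in eight pairs out of ten the change stays at 1.0 kcal/mol or less; for the 55 pairs that can be ranked in the gas phase, the ranking in the conductor-like model of toluene is the same in 54, reversed in none and too close to call in 1; that count includes this pair. On a further pair from this class, the difference in the gas phase serves as the estimate in the conductor-like model of toluene, to within 1.0 kcal/mol eight times out of ten; of the 55 ranked pairs the ranking survives in 54; for a single reaction energy the median shift is 2.9 kcal/mol, two times the difference's 0.4 kcal/mol or more; what is measured is the change of medium, not the error of the continuum model. This pair's own difference changes by 0.8 kcal/mol between the two settings, within the rule's 1.0 kcal/mol; the methoxy member stays the lower member, in the gas phase and in the conductor-like model of toluene.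

How often such an estimate holds was counted on some computed cases of the class; for further cases it may hold less often.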